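`O=[S:8]1(=O)[CH2:3][CH:4]=[C:7](c2ccc(F)cc2)[CH2:6]1`

A: S8 carries two oxygens and is bonded to two methylene carbons, C3 and C6. The neighbour of C3 is C4, which bears one hydrogen. The neighbour of C6 is C7, which bears the fluorophenyl group, with the fluorine para to C7. C4 and C7 share the one carbon-carbon double bond of the ring. The reaction as drawn is `O=[S:8]1(=O)[CH2:3][CH:4]=[C:7](c2ccc(F)cc2)[CH2:6]1>>O=[S:8]=O.Fc1ccc([C:7]([CH:4]=[CH2:3])=[CH2:6])cc1`.

B: How many atoms does that ring hold?

A: Five in the reactant `O=[S:8]1(=O)[CH2:3][CH:4]=[C:7](c2ccc(F)cc2)[CH2:6]1`: S8, C3, C4, C7 and C6.

B: Which bonds have to break?

A: Two. C3-S8 breaks and C6-S8 breaks. Sulfur departs with both of its oxygens as `O=S=O`, and the ring is gone.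

B: Are those two bonds alike as drawn?

A: They differ. C3 stands next to C4 with its hydrogen, and C6 stands next to C7 with its aryl group, so the two ends of the ring are distinct.

B: What becomes of the four carbons left behind?

A: They remain one open chain: C3, C4, C7, C6. C3-C4 rises to a double bond. C7-C6 rises to a double bond. C4-C7 drops to a single bond. The product is the diene `[CH2:3]=[CH:4][C:7](=[CH2:6])c1ccc(F)cc1`, with methylene ends at C3 and C6 and the fluorophenyl group on the inner carbon C7.

B: Does any hydrogen change place?

A: None does. C3 and C6 are methylene carbons on both sides of the arrow, C4 keeps its hydrogen, and the aryl group stays on C7.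

B: One ring goes in and two molecules come out. How high is this step?

A: Each number in a solvent rests on single points at the gas-phase geometries, in electronic energy at B3LYP-D3(BJ)/def2-SVP, and is set against the gas phase; the barrier is counted from the minimum at the reactant end of the path; up to 0.5 kcal/mol counts as about the same. The calculation finds a barrier of 19.9 kcal/mol in the gas phase.

B: The conductor-like model raises the barrier by 1.5 kcal/mol in acetonitrile and raises it by 0.9 kcal/mol in toluene.

A: SMD raises the barrier by 1.8 kcal/mol in acetonitrile and raises it by 1.1 kcal/mol in toluene.

B: Which of the two continuum models is used, the conductor-like one or SMD, moves the barrier by no more than 0.5 kcal/mol for either solvent.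

A: Charges are IAO charges. The labelled atoms are the sulfur S8 and the ring carbons C3, C4, C7 and C6; C3-S8 and C6-S8 break, C3-C4 and C7-C6 rise to double bonds, and C4-C7 drops to a single bond.

B: Signs aside, the labelled atoms bear 0.60 e less charge at the transition state than at the reactant end of the path. Take 100 steps computed alike whose labelled atoms bear over 0.10 e less charge, signs aside, at the transition state: acetonitrile in the conductor-like model lowers the barrier in 31 of them, leaves it about the same in 36 and raises it in 33; this step is among the 33 with the higher barrier; in SMD acetonitrile raises this step's barrier. For steps of this kind the more reliable ωB97M-V/def2-TZVP puts the gas-phase barrier about 14 kcal/mol higher than B3LYP-D3(BJ)/def2-SVP does, which would make it about 34 kcal/mol for this step.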